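Which bonds are made and broken in the step `C[C:11]1=[C:3](c2cccc([N+](=O)[O-])c2)[CH2:6][CH:4]=[CH:10][CH2:1]1>>C[c:11]1[c:3](-c2cccc([N+](=O)[O-])c2)[cH:6][cH:4][cH:10][cH:1]1.[H][H]`, and what stands on its two sides? As drawn, from left to right, this step is a loss of dihydrogen from a cyclohexa-1,4-diene to an arene. The bond to be made is H6-H1, and the bonds to be broken are H6-C6 and C1-H1. The left side is a single molecule, `C[C:11]1=[C:3](c2cccc([N+](=O)[O-])c2)[CH2:6][CH:4]=[CH:10][CH2:1]1`, built on a six-membered carbon ring whose atoms run C11, C3, C6, C4, C10, C1. In this ring, C3-C11 and C10-C4 are drawn as double bonds. The two carbons that link these double bonds, C6 and C1, stand opposite each other, and each is a methylene carbon with two hydrogens: H6 is one of the pair on C6, and H1 is one of the pair on C1. C6 is bonded to C3, which bears a nitrophenyl group, with the nitro group meta to the bond that joins this phenyl ring to C3. C1 is bonded to C11, which bears a methyl group. The right side holds two molecules. One is dihydrogen, `[H][H]`, made up of H6 and H1. The other is `C[c:11]1[cH:1][cH:10][cH:4][cH:6][c:3]1-c1cccc([N+](=O)[O-])c1`, in which the same six carbons form a benzene ring, and C6 and C1 carry one hydrogen each. C6-C3, C6-C4, C11-C1 and C1-C10 are single bonds in the diene, and each gains double-bond character in the benzene ring. C3-C11 and C10-C4 are ring bonds of that benzene ring on the right side. By reaction energy is meant the difference between the separate, relaxed molecules of the two sides; one set of geometries, optimised at B3LYP-D3(BJ)/def2-SVP, serves both levels; electronic energies in the gas phase are used throughout. From B3LYP/def2-SVP to B3LYP-D3(BJ)/def2-SVP this step's reaction energy goes from -2.2 kcal/mol to -1.1 kcal/mol: a shift of +1.1 kcal/mol. For this class (117 counted steps), the median shift is +1.3 kcal/mol, with eight of ten between +1.2 kcal/mol and +1.9 kcal/mol; this step is among those counted and lies under that span. As to a further step of the class, the reaction energy at B3LYP-D3(BJ)/def2-SVP is estimated as the one at B3LYP/def2-SVP plus 1.3 kcal/mol, usually to within 0.6 kcal/mol (how far that span reaches from its median); the margin is on the shift between the two levels alone, not on how accurate either level is. This step by the rule: -2.2 kcal/mol plus 1.3 kcal/mol comes to -0.9 kcal/mol; the value computed at B3LYP-D3(BJ)/def2-SVP is -1.1 kcal/mol, 0.2 kcal/mol away, inside the margin; a step beyond the span's end nearer the median can still lie inside the margin, which is the span's longer side.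

How often such an estimate holds was counted on some computed cases of the class; for further cases it may hold less often.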